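`COc1ccc([N+:5]([CH-:1][C:4](C)=[CH2:9])=[CH2:2])cc1>>COc1ccc([N:5]2[CH:1]=[C:4](C)[CH2:9][CH2:2]2)cc1`

`C[Si](C)(C)C[N+:5]([CH-:1][C:4](C)=[CH2:9])=[CH2:2]>>C[Si](C)(C)C[N:5]1[CH:1]=[C:4](C)[CH2:9][CH2:2]1`

The two reactions shown share their class: either one, taken from left to right as drawn, is a 1,5-electrocyclisation of a C-vinyl azomethine ylide.

One group is swapped between the two structures: the substituent on N5, a 4-methoxyphenyl ring in the 4-methoxyphenyl member and a (trimethylsilyl)methyl group in the (trimethylsilyl)methyl member. On the left-hand side, each member is an open chain carrying two formal charges. N5 bears the plus charge and is double-bonded to the methylene carbon C2. C1 bears the minus charge and links N5 to C4, and C4 carries a methyl group and a double bond to the methylene end C9. On the right-hand side, each member is an uncharged five-membered ring with one nitrogen in it. In both members the new bond is C2-C9, and it closes the ring. N5-C2 drops to a single bond, C4-C9 drops to a single bond, and C1-C4 rises to a double bond. No bond breaks outright. The swapped group sits directly on N5 on both sides, so it stands on an atom whose bonds change. In the 4-methoxyphenyl member, N5 is bonded to a ring carbon of the aryl group, with the methoxy group para to N5. In the (trimethylsilyl)methyl member, N5 is bonded to a methylene carbon, and the silicon is attached to that carbon.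

In the solvent model no structure is relaxed again: reactants and products stand as optimised in the gas phase; lower means further towards the negative; at 1.0 kcal/mol or less apart, two reaction energies are too close to call; only the medium changes; the reaction energies stay electronic and at B3LYP-D3(BJ)/def2-SVP; right-hand side less left-hand side, taken between the reactant and the product, each at its lowest located minimum: that is either member's reaction energy.

Taken in the gas phase, the reaction energy is -43.1 kcal/mol in the 4-methoxyphenyl member's case and -35.3 kcal/mol in the (trimethylsilyl)methyl member's, so that the 4-methoxyphenyl member lies 7.8 kcal/mol lower.

In a conductor-like polarizable continuum model of toluene the 4-methoxyphenyl member shows a reaction energy of -42.8 kcal/mol, the (trimethylsilyl)methyl member one of -34.3 kcal/mol; the difference comes to 8.5 kcal/mol, and the lower value belongs to the 4-methoxyphenyl member.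

Subtracting the 4-methoxyphenyl member's reaction energy from the (trimethylsilyl)methyl member's gives the energy of a formal exchange: the (trimethylsilyl)methyl member's reaction forwards, the 4-methoxyphenyl member's backwards.

The step from the gas phase to the conductor-like model of toluene changes the reaction energy of the 4-methoxyphenyl member by +0.3 kcal/mol and that of the (trimethylsilyl)methyl member by +1.0 kcal/mol; with its sign, the difference is +7.8 kcal/mol before and +8.5 kcal/mol after the change, 0.7 kcal/mol apart.

In this class, where 154 pairs of 112 reactions are counted, 0.4 kcal/mol is the median size of a difference's change, 0.8 kcal/mol that of a reaction energy's shift; in eight pairs out of ten the change is 0.7 kcal/mol or less; ranking is possible in the gas phase for 132 pairs: in the conductor-like model of toluene the ranking comes out the same in 125, opposite in none, too close to call in 7; this pair is one of the pairs counted for the class.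

For a pair of the class that was not counted, take the difference as it stands in the gas phase and use that value in the conductor-like model of toluene: eight pairs out of ten stay within 0.7 kcal/mol; the ranking is kept in 125 of 132 ranked pairs; one reaction energy alone shifts by 0.8 kcal/mol in the median, at least double the 0.4 kcal/mol of a difference; the accuracy of the continuum model is not what these counts test.

Held against that rule, this pair's difference changes by 0.7 kcal/mol, within the rule's 0.7 kcal/mol; the ranking is the same both times: the 4-methoxyphenyl member lies lower in the gas phase and in the conductor-like model of toluene.

How often such an estimate holds was counted on some computed cases of the class; for further cases it may hold less often.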